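Bonds to make and break in `c1csc([C:9]#[N+:3][O-:5])c1.C1CC1[CH:6]=[CH2:2]>>c1csc([C:9]2=[N:3][O:5][C@H:6](C3CC3)[CH2:2]2)c1`: C9-C2 and O5-C6 are made, and no bond is broken outright. As drawn, from left to right, this step is a 1,3-dipolar cycloaddition of a nitrile oxide to an alkene.

Left partner: `[O-:5][N+:3]#[C:9]c1cccs1` has a five-membered ring of four carbons and one sulfur, and C9 is attached to that ring. C9 is triply bonded to N3, N3 carries the formal plus charge, and O5 on N3 carries the formal minus charge. Right partner: `[CH2:2]=[CH:6]C1CC1`, where C2-C6 is the double bond and C6 carries the cyclopropyl group. C6 holds one hydrogen and C2 holds two, on both sides of the drawing.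

Pairing, as drawn: C9 goes with C2, O5 goes with C6. In `c1csc([C:9]2=[N:3][O:5][C@H:6](C3CC3)[CH2:2]2)c1` a new five-membered ring stands. Going round it: C9, N3, O5, C6, C2, back to C9. The sulfur ring stays on C9 and the cyclopropyl group stays on C6. C2-C6 drops to a single bond. C9-N3 is drawn triple on the left and double on the right.

Conventions, for when I reread this: unless something else is named, barriers are counted from the complex of the two partners and given in electronic energy, in the gas phase, at B3LYP-D3(BJ)/def2-SVP. Also, bond orders are Wiberg bond orders in the IAO basis. Along the path the bonds change in one stage.

The two gaps to watch are C9-C2 and O5-C6. At 3% of the stretch of the path in which the bonds change, the electronic energy at B3LYP-D3(BJ)/def2-SVP in the gas phase is 10.3 kcal/mol above the complex of the two partners, with C9-C2 at 2.54 Å (bond order 0.07), O5-C6 at 2.69 Å (0.05).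

Where does the transition state lie? The transition state is reached at 29% of the stretch of the path in which the bonds change.

How high is the climb to it? The calculation finds a barrier that comes to 15.1 kcal/mol in electronic energy above the complex of the two partners at B3LYP-D3(BJ)/def2-SVP in the gas phase. Beside that stands a barrier that comes to 17.8 kcal/mol in electronic energy above the complex of the two partners at ωB97M-V/def2-TZVP//B3LYP-D3(BJ)/def2-SVP in the gas phase.

How far have the two forming bonds come at this saddle point? The two forming bonds have made 25% of their change in bond order at the transition state, on average: by that measure (under 40% early, over 60% late) it is early; where it lies on the way, in per cent of the stretch, is another measure.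

Now look at C9, C2, O5 and C6 once more, with the new ring in mind. At 96% of the stretch of the path in which the bonds change, the electronic energy at B3LYP-D3(BJ)/def2-SVP in the gas phase is 27.2 kcal/mol below the complex of the two partners, with C9-C2 at 1.54 Å (bond order 0.97), O5-C6 at 1.66 Å (0.79). The path goes on beyond the point at 96% of that stretch: the energy there is still 10.4 kcal/mol above the minimum at the product end of the path. For the step as a whole there is a -37.6 kcal/mol reaction energy in electronic energy between the minima at the two ends of the path at B3LYP-D3(BJ)/def2-SVP in the gas phase. With the geometries unchanged, a better level, ωB97M-V/def2-TZVP, gives this step a reaction energy of -47.0 kcal/mol.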